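`C=CC[N+:3](=[CH2:9])[O-:5].C1CC1[CH:8]=[CH2:6]>>C=CC[N:3]1[CH2:9][C@H:8](C2CC2)[CH2:6][O:5]1`

`C=CC[N+:3](=[CH2:9])[O-:5].COC(=O)[CH:8]=[CH2:6]>>C=CC[N:3]1[CH2:9][C@H:8](C(=O)OC)[CH2:6][O:5]1`

Taken from left to right as drawn, each of the two reactions is a 1,3-dipolar cycloaddition of a nitrone to an alkene.

Same in both: the left-hand side pairs the nitrone `C=CC[N+:3](=[CH2:9])[O-:5]` with a monosubstituted alkene, and the right-hand side is one molecule. In the nitrone, N3 carries the formal plus charge, is double-bonded to the methylene end C9 and is single-bonded to O5, which carries the formal minus charge. In the alkene, C8 is double-bonded to C6, and C6 is the unsubstituted methylene end. The right-hand side of each reaction has a saturated five-membered ring running N3, C9, C8, C6, O5 and back to N3, with no formal charges left. Two new bonds appear there: C9-C8 forms and O5-C6 forms. C9-N3 drops to a single bond, and C8-C6 drops to a single bond. Now the one group that is changed: the cyclopropyl member has a cyclopropyl ring on C8, and the methoxycarbonyl member has a methoxycarbonyl group on C8, bonded through its carbonyl carbon. On the left-hand side the group sits directly on the alkene carbon C8, an atom whose bonds change. On the right-hand side it sits on that same C8, a ring carbon between C9 and C6.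

Structures are not part of the comparison: reactants and products are those optimised at B3LYP-D3(BJ)/def2-SVP for both levels; which member has the lower, that is the more negative, reaction energy is said only for differences above 1.0 kcal/mol; one definition serves both members: right-hand side less left-hand side, taken between the separate, relaxed molecules of the two sides; only the level changes; the reaction energies stay electronic and in the gas phase.

The reaction energies at B3LYP-D3(BJ)/def2-SVP are -29.3 kcal/mol (the cyclopropyl member) and -31.4 kcal/mol (the methoxycarbonyl member): the methoxycarbonyl member is lower in reaction energy by 2.1 kcal/mol.

The cyclopropyl member's reaction energy at ωB97M-V/def2-TZVP amounts to -33.3 kcal/mol, the methoxycarbonyl member's to -34.8 kcal/mol; the methoxycarbonyl member's reaction energy is the lower of the two, by 1.5 kcal/mol.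

Run the methoxycarbonyl member's reaction forwards and the cyclopropyl member's backwards, on paper: the energy of that exchange is the methoxycarbonyl member's reaction energy less the cyclopropyl member's.

On going from B3LYP-D3(BJ)/def2-SVP to ωB97M-V/def2-TZVP the reaction energy of the cyclopropyl member shifts by -4.0 kcal/mol, the one of the methoxycarbonyl member by -3.4 kcal/mol; with its sign, the difference is -2.1 kcal/mol before and -1.5 kcal/mol after the change, 0.6 kcal/mol apart.

For this class the count runs over 534 pairs, which draw on 643 reactions: this change of level shifts a reaction energy by 3.7 kcal/mol and the difference within a pair by 0.8 kcal/mol, median sizes; in eight pairs out of ten the difference changes by at most 1.6 kcal/mol; for the 385 pairs that can be ranked at B3LYP-D3(BJ)/def2-SVP, the ranking at ωB97M-V/def2-TZVP is the same in 341, reversed in 1 and too close to call in 43; the pairs counted for the class include this pair.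

In the case of one more pair from this class, the difference at B3LYP-D3(BJ)/def2-SVP serves as the estimate at ωB97M-V/def2-TZVP, to within 1.6 kcal/mol eight times out of ten; in 341 of the 385 ranked pairs the lower member stays the same; for a single reaction energy the median shift is 3.7 kcal/mol: at least twice a difference's 0.8 kcal/mol; the counts compare one setting with the other and give no verdict on either level.

For this pair the rule is off by 0.6 kcal/mol, a miss within the 1.6 kcal/mol that covers eight pairs in ten; the methoxycarbonyl member stays the lower member, at B3LYP-D3(BJ)/def2-SVP and at ωB97M-V/def2-TZVP.

How often such an estimate holds was counted on some computed cases of the class; for further cases it may hold less often.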